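How far is the barrier of this step corrected, and what margin do I keep on a further step like it?

Let us begin with the drawing and the groups on its reacting atoms: `N/[C:8](=[N:3]/O)[C:6](=[O:7])[NH:1]O>>N[C:8]([N:3](O)[NH:1]O)=[C:6]=[O:7]`. A class here gathers steps in which the same bonds change; in this step a nitrogen-nitrogen bond forms, a carbon-nitrogen bond breaks, a carbon-carbon single bond becomes a double bond and a carbon-nitrogen double bond becomes a single bond; its fellow members are steps that start from one molecule, from a public data set, recomputed here. For the class it counts which bonds change and which of them share an atom, nothing else in the molecule; no member has more than 9 non-hydrogen atoms.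

Take the reactant, `N/[C:8](=[N:3]/O)[C:6](=[O:7])[NH:1]O`, one neutral molecule with no formal charge on any atom. C8 carries an amino group, holds N3 by a double bond and is joined to C6 by a single bond. N3 bears a hydroxyl group, and this end of the molecule is an oxime. C6 is a carbonyl carbon, double-bonded to O7 and single-bonded to N1. N1 bears one hydrogen and a hydroxyl group, and this end is a hydroxamic acid. The two nitrogens, each with its hydroxyl group, are linked through C8 and C6.

The N1-C6 bond breaks and the new N1-N3 bond forms. C6-C8 rises to a double bond, and C8-N3 drops to a single bond. At the saddle point N1, N3, C6 and C8 form a ring of four atoms, and O7 lies outside it. The product, `N[C:8](=[C:6]=[O:7])[N:3](O)[NH:1]O`, is a ketene with a hydrazine unit on its substituted carbon: C6 now bears C8 and O7 alone, each by a double bond; C8 bears the amino group and N3; N3 bears its hydroxyl group and N1, and N1 bears its hydrogen, its hydroxyl group and N3.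

One level throughout, B3LYP-D3(BJ)/def2-SVP, geometries and harmonic frequencies included; 298.15 K, an ideal gas at 1 atm; in this class one molecule passes through the saddle point; each barrier is taken from the minimum at the reactant end of the path. From electronic to Gibbs free energy a barrier adds three changes: zero-point energy, thermal enthalpy, and entropy times minus the temperature. In free energy the barrier of this step reads 81.5 kcal/mol, in electronic energy 83.0 kcal/mol: they differ by the correction, -1.5 kcal/mol. Among 56 steps of this class the correction runs from -2.5 kcal/mol to -0.6 kcal/mol in four cases of five, with -1.5 kcal/mol as its median; the step told here lies inside that range. With only the electronic barrier of a further step in hand: take off 1.5 kcal/mol, keep 1.0 kcal/mol as margin; at least four of five counted steps lay inside. Applied here the rule yields 81.5 kcal/mol, the calculation 81.5 kcal/mol; that leaves 0.0 kcal/mol, which is inside the margin.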